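I look at the drawing first: `C/[CH:3]=[NH+:4]/[C-:8]=[CH:6]\[CH3:9]>>C[CH:3]([NH:4][C:8]#[CH:6])[CH3:9]`. On the left, C3 carries a methyl group and one hydrogen, and it is double-bonded to N4. N4 carries one hydrogen and the formal plus charge. C8 carries the formal minus charge and has no hydrogen. C6 carries one hydrogen and the methyl group C9.

On the right, C3 carries two methyl groups and one hydrogen, and C9 is one of those two. C6 holds its hydrogen and C8 alone. So C9 has changed carbon: it was bonded to C6 and is now bonded to C3. I commit to that reading. I count the atoms on both sides, and they are the same, so nothing enters or leaves. The methyl group drawn on C3 on the left stays on C3. N4 keeps its hydrogen. The hydrogen on C6 stays on C6.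

Now the bonds, one by one. C3-C9 forms. C9-C6 breaks. C3-N4 drops to a single bond. C8-C6 is drawn double on the left and triple on the right. The formal charges on N4 and C8 are gone on the right. In the chain, C8 and N4 stand between C6 and C3. So C9 goes from one end of a four-atom chain to the other end.

I want my terms in place for what comes next. Energies are given in electronic energy at B3LYP-D3(BJ)/def2-SVP in the gas phase, unless something else is named, and a barrier is counted from the minimum at the reactant end of the path. Also, the bond orders are of Wiberg's kind, in the IAO basis and the charges are IAO charges. Along the path the bonds change in one stage.

Where does the transition state lie? The transition state lies at 48% of the stretch of the path in which the bonds change. Judged by how far the bond changes have come, the transition state is central. The atom to watch there is C9, with its bonds to C3 and C6. 48% into the stretch of the path in which the bonds change, the electronic energy at B3LYP-D3(BJ)/def2-SVP in the gas phase stands at 59.7 kcal/mol above the minimum at the reactant end of the path; C3-C9 is 2.21 Å long (bond order 0.46), C9-C6 is 2.11 Å long (0.48).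

How high is the barrier for this shift of C9? The climb comes out as a barrier of 59.7 kcal/mol in electronic energy above the minimum at the reactant end of the path at B3LYP-D3(BJ)/def2-SVP in the gas phase. Beside it stands a barrier of 56.9 kcal/mol in electronic energy above the minimum at the reactant end of the path at ωB97M-V/def2-TZVP//B3LYP-D3(BJ)/def2-SVP in the gas phase.

I return to C3-C9 and C9-C6. 74% into the stretch of the path in which the bonds change, the electronic energy at B3LYP-D3(BJ)/def2-SVP in the gas phase stands at 46.2 kcal/mol above the minimum at the reactant end of the path; C3-C9 is 2.01 Å long (bond order 0.80), C9-C6 is 2.31 Å long (0.14). Still, at 74% of that stretch the path is not yet at its end: the energy there lies 71.5 kcal/mol above the minimum at the product end of the path. The step as a whole has a reaction energy in electronic energy between the minima at the two ends of the path at B3LYP-D3(BJ)/def2-SVP in the gas phase that comes to -25.3 kcal/mol. This step's reaction energy is better taken from ωB97M-V/def2-TZVP, which on the same geometries gives -32.7 kcal/mol.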